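`CC(=O)c1ccc([C:1](=[O:2])[N:3](C)[SiH3:8])cc1>>CC(=O)c1ccc(/[C:1]([O:2][SiH3:8])=[N:3]\C)cc1`

`CC(C)(C)[C:1]([N:3](C)[SiH3:8])=[O:2]>>CC(C)(C)/[C:1](=[N:3]\C)[O:2][SiH3:8]`

Each of the two reactions drawn here, read from left to right, is a 1,3-shift of a silyl group from nitrogen to oxygen.

Single change between the two structures: the group on C1. In the 4-acetylphenyl member, C1 carries a benzene ring with an acetyl group at the para position; in the tert-butyl member, C1 carries a tert-butyl group, bonded through its quaternary carbon. The rest of the two reactants is the same. Each reactant is an amide with silyl on nitrogen: C1 is the carbonyl carbon, double-bonded to O2 and single-bonded to N3, and N3 also carries a methyl group and the silyl group through Si8.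

Both reactions change the same atoms. The new bond Si8-O2 forms and Si8-N3 breaks. N3-C1 rises to a double bond and C1-O2 drops to a single bond. The varied group sits directly on C1, which keeps its three neighbours while its bonds to O2 and N3 change. C1 is next to both O2 and N3 and is bonded to Si8 neither in the reactants nor in the products. The acetyl group on the ring has no bond that changes as drawn. Each product is a silyl imidate, with the methyl group still on N3.

Every barrier below is computed at B3LYP-D3(BJ)/def2-SVP in the gas phase; the two barriers have the same kind of zero: the reactant at its lowest located minimum; two barriers that lie 1.0 kcal/mol or less apart count as too close to call; both kinds of energy rest on the geometries computed at B3LYP-D3(BJ)/def2-SVP, and the harmonic frequencies are computed there too; the free energies are for 298.15 K, each molecule taken as an ideal gas at 1 atm.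

For the 4-acetylphenyl member the barrier in electronic energy is 12.0 kcal/mol, for the tert-butyl member it is 11.0 kcal/mol; the gap, 1.0 kcal/mol, is too close to call.

In free energy the calculation gives 12.0 kcal/mol for the 4-acetylphenyl member and 10.7 kcal/mol for the tert-butyl member: the tert-butyl member has the lower barrier, by 1.3 kcal/mol.

The barriers move by 0.0 kcal/mol for the 4-acetylphenyl member and by -0.3 kcal/mol for the tert-butyl member between electronic energy and free energy; taken as the tert-butyl member's barrier less the 4-acetylphenyl member's, the gap is -1.0 kcal/mol in electronic energy and -1.3 kcal/mol in free energy, a move of 0.3 kcal/mol.

For the 236 pairs counted in this class, which 163 reactions make up, a barrier's move has a median size of 0.6 kcal/mol, a gap's move one of 0.5 kcal/mol, and eight of ten gaps move by no more than 1.2 kcal/mol; of the 158 pairs with a called gap in electronic energy the order is the same in free energy for 127, the other way round for 2 and too close to call for 29; the class's count takes in this pair too.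

Turning to a further pair of the class, the gap in free energy is estimated as the gap in electronic energy, plus or minus 1.2 kcal/mol in eight cases of ten; a single barrier moves further, though by less than twice as much: 0.6 kcal/mol in the median against 0.5 kcal/mol; what is counted is what the change of the kind of energy does to a pair's gap, not the error of the harmonic treatment.

Worked on this pair: a move of 0.3 kcal/mol, within the allowance of 1.2 kcal/mol; too close to call in electronic energy, the pair's order is called in free energy: the tert-butyl member has the lower barrier.

How often such an estimate holds was counted on some computed cases of the class; for further cases it may hold less often.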